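The methoxy member: `Fc1cccc([C:3]#[N+:8][O-:5])c1.CO[C:2]#[C:1]C>>CO[c:2]1[o:5][n:8][c:3](-c2cccc(F)c2)[c:1]1C`

The bromo member: `Fc1cccc([C:3]#[N+:8][O-:5])c1.C[C:1]#[C:2]Br>>C[c:1]1[c:3](-c2cccc(F)c2)[n:8][o:5][c:2]1Br`

Read from left to right, both reactions drawn here are of one class: each is a 1,3-dipolar cycloaddition of a nitrile oxide to an alkyne.

Both reactions start from the same nitrile oxide, `[O-:5][N+:8]#[C:3]c1cccc(F)c1`, whose reacting chain runs C3, N8, O5. C3 is triply bonded to N8, which carries the positive formal charge, and O5, singly bonded to N8, carries the negative one. C3 also bears a phenyl ring with a fluorine meta to the point of attachment. Each partner is an internal alkyne with the triple bond C1-C2, and in each of them C1 carries a methyl group.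

In both reactions two bonds form: C3-C1 and O5-C2. No bond breaks as drawn. C3-N8 and C1-C2 are triple bonds in the reactants and ring bonds in the product. The atoms C1, C2, C3, N8 and O5 make up one five-membered ring.

The one group that differs stands on C2, the alkyne carbon that receives O5. The methoxy member has a methoxy group there, joined through its oxygen, in `CC#COC`. The bromo member has a bromine atom there, in `CC#CBr`. The changed group is bonded directly to an atom that gains a bond, and it stays on that atom.

The products are isoxazoles: `CO[c:2]1[o:5][n:8][c:3](-c2cccc(F)c2)[c:1]1C` from the methoxy member and `C[c:1]1[c:3](-c2cccc(F)c2)[n:8][o:5][c:2]1Br` from the bromo member. Each ring bears the fluorophenyl group on C3, the methyl group on C1, and on C2, next to O5, the group brought in by the alkyne.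

The zero of both barriers is the separated molecules; all barriers here come from one level, B3LYP-D3(BJ)/def2-SVP, in the gas phase; the geometries come from B3LYP-D3(BJ)/def2-SVP for both kinds of energy, the harmonic frequencies from the same level; at 1.0 kcal/mol or less a gap counts as too close to call; a zero-point-corrected energy holds the electronic energy and the zero-point energy of the harmonic vibrations.

In electronic energy the barrier is 10.9 kcal/mol for the methoxy member and 14.5 kcal/mol for the bromo member: the two lie 3.6 kcal/mol apart, and the methoxy member has the lower barrier.

The methoxy member comes to a barrier of 11.4 kcal/mol in the zero-point-corrected energy, the bromo member to one of 15.0 kcal/mol; between the two lies a gap of 3.6 kcal/mol, the methoxy member being the lower.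

The methoxy member's barrier moves by +0.5 kcal/mol from electronic energy to the zero-point-corrected energy, the bromo member's by +0.5 kcal/mol: taken as the bromo member's barrier less the methoxy member's, the gap is +3.6 kcal/mol before the change and after, the same to the tenth.

Taking the counted pairs of the class together, 182 pairs of 139 reactions, the median size of a barrier's move is 0.6 kcal/mol, that of a gap's move 0.1 kcal/mol; 0.3 kcal/mol or less is the move of eight gaps in ten; 99 of the pairs have a gap that is called in electronic energy: in the zero-point-corrected energy the order is kept in 97 of these, turned round in none and too close to call in 2; the count takes in this pair too.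

If a further pair of this class is in question, carry the gap over from electronic energy to the zero-point-corrected energy unchanged and allow 0.3 kcal/mol, which covers eight cases of ten; a barrier by itself moves by 0.6 kcal/mol in the median, at least twice as far as a gap (0.1 kcal/mol); how true the harmonic treatment is lies outside these numbers.

Here the gap moves by 0.0 kcal/mol, which is within the allowance of 0.3 kcal/mol; the methoxy member has the lower barrier in electronic energy and in the zero-point-corrected energy alike: the order holds.

How often such an estimate holds was counted on some computed cases of the class; for further cases it may hold less often.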